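Take the step `CO[C:5](=O)[C@@:6]1(C)[CH:2]=[CH:9][CH:4]=[C:3]1COC(C)=O>>CO[C:5](=O)[C@@:3]1(COC(C)=O)[C:6](C)=[CH:2][CH:9]=[CH:4]1`. Its five-membered carbon ring holds a quaternary centre at C6, which carries a methyl group and the methyl ester group whose carbonyl carbon is C5. C3, a ring neighbour of C6, carries the acetoxymethyl group and is joined by a drawn double bond to C4. C2, the other ring neighbour of C6, is joined by a drawn double bond to C9, and C9 is bonded to C4.

On the right of the arrow the ester group stands on C3, beside the acetoxymethyl group, and C6 keeps its methyl group. So the C5-C3 bond forms and the C5-C6 bond breaks. In the same step C6-C2 rises to a double bond, C4-C9 rises to a double bond, C3-C4 drops to a single bond and C9-C2 drops to a single bond.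

The step drawn here, read from left to right, is a [1,5]-sigmatropic shift of an acyl group around a cyclopentadiene ring.

The saddle point of this step and the minima on both sides were optimised at B3LYP-D3(BJ)/def2-SVP in gas phase. Every other level here is a single point on those geometries. How high does the saddle point lie, and how far does that number differ from level to level?

Barriers are counted from the reactant at its lowest located minimum; unless something else is named they are given in electronic energy, in the gas phase, at B3LYP-D3(BJ)/def2-SVP. The climb to the saddle point comes out as a 32.0 kcal/mol barrier in electronic energy above the reactant at its lowest located minimum at B3LYP-D3(BJ)/def2-SVP in the gas phase. The next single point yields a 30.8 kcal/mol barrier in electronic energy above the reactant at its lowest located minimum at B3LYP/def2-SVP//B3LYP-D3(BJ)/def2-SVP in the gas phase. A change of basis set brings a 32.3 kcal/mol barrier in electronic energy above the reactant at its lowest located minimum at B3LYP-D3(BJ)/def2-TZVP//B3LYP-D3(BJ)/def2-SVP in the gas phase. Two other functionals remain. One of them, with its own basis set, leads to a 32.5 kcal/mol barrier in electronic energy above the reactant at its lowest located minimum at M06-2X/6-31G(d)//B3LYP-D3(BJ)/def2-SVP in the gas phase. The remaining single point comes to a 33.6 kcal/mol barrier in electronic energy above the reactant at its lowest located minimum at ωB97X-D/def2-SVP//B3LYP-D3(BJ)/def2-SVP in the gas phase.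

What of the two ends of the path? How do the reactant and the product stand to each other at each level? The step carries a -0.1 kcal/mol reaction energy in electronic energy between the separate, relaxed molecules of the two sides at B3LYP-D3(BJ)/def2-SVP in the gas phase. The next single point gives a -0.2 kcal/mol reaction energy in electronic energy between the separate, relaxed molecules of the two sides at B3LYP/def2-SVP//B3LYP-D3(BJ)/def2-SVP in the gas phase, and the change of basis set gives a 0.2 kcal/mol reaction energy in electronic energy between the separate, relaxed molecules of the two sides at B3LYP-D3(BJ)/def2-TZVP//B3LYP-D3(BJ)/def2-SVP in the gas phase. The two remaining single points give a -0.8 kcal/mol reaction energy in electronic energy between the separate, relaxed molecules of the two sides at M06-2X/6-31G(d)//B3LYP-D3(BJ)/def2-SVP in the gas phase and a 0.1 kcal/mol reaction energy in electronic energy between the separate, relaxed molecules of the two sides at ωB97X-D/def2-SVP//B3LYP-D3(BJ)/def2-SVP in the gas phase.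

How large is each change of level, set against the level of the geometry, and in which direction does it go? Start with the dispersion term: at B3LYP-D3(BJ)/def2-SVP, in electronic energy, the D3(BJ) dispersion term raises the barrier, counted from the reactant at its lowest located minimum, by 1.2 kcal/mol. The other levels come in the same order as above. For the change of basis set, in electronic energy in the gas phase, the change from B3LYP-D3(BJ)/def2-SVP to B3LYP-D3(BJ)/def2-TZVP//B3LYP-D3(BJ)/def2-SVP moves the barrier, counted from the reactant at its lowest located minimum, by 0.3 kcal/mol, which counts as about the same. For the next level, in electronic energy in the gas phase, the change from B3LYP-D3(BJ)/def2-SVP to M06-2X/6-31G(d)//B3LYP-D3(BJ)/def2-SVP moves the barrier, counted from the reactant at its lowest located minimum, by 0.4 kcal/mol, which counts as about the same. And for the remaining level, in electronic energy in the gas phase, the change from B3LYP-D3(BJ)/def2-SVP to ωB97X-D/def2-SVP//B3LYP-D3(BJ)/def2-SVP raises the barrier, counted from the reactant at its lowest located minimum, by 1.6 kcal/mol.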